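Start with the bonds, class: in `CC(=O)[CH:7]=[N+:4]=[N-:9].CO[C:5]#[CH:6]>>CO[C:5]1=[CH:6][N:9]=[N:4][C@@H:7]1C(C)=O` you have to make C7-C5 and N9-C6. Does anything have to break outright? As drawn, no. C7-N4 is drawn double on the left and single in the product, and C5-C6 is drawn triple on the left and double in the product. Now look at what the new bonds do. C7 carries the carbonyl group, C5 carries the methoxy group, and the chain C7, N4, N9 closes onto C6 and C5, so a ring of five atoms appears in the product.

The step drawn here, read from left to right, is a 1,3-dipolar cycloaddition of a diazo compound to an alkyne.

Where does the calculation stand? The saddle point and the minima on both sides were optimised at B3LYP-D3(BJ)/def2-SVP in the gas phase. At the saddle point the reacting atoms form a ring of five atoms, and the structure is s-cis: the oxygen of the non-reacting carbonyl group on C7 lies on the same side of its bond to C7 as the double bond C7-N4. Every other level you meet today is a single point on those geometries.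

So what is open? How high is the barrier of this step? What happens to that number when you change the level? And what separates the two ends of the step? Here the level is B3LYP-D3(BJ)/def2-SVP in the gas phase, energies are told in electronic energy and a barrier is measured from the separated molecules, save where something else is named.

Take the changes of level before any barrier. Start with a change of basis set alone: going from B3LYP-D3(BJ)/def2-SVP to B3LYP-D3(BJ)/def2-TZVP//B3LYP-D3(BJ)/def2-SVP, in electronic energy in the gas phase, raises the barrier, counted from the separated molecules, by 3.4 kcal/mol. Now take a second basis set, with the name of the method changed as well: going from B3LYP-D3(BJ)/def2-SVP to B3LYP/6-31G(d)//B3LYP-D3(BJ)/def2-SVP, in electronic energy in the gas phase, raises the barrier, counted from the separated molecules, by 4.8 kcal/mol. Keep the basis set of the geometry's own level and put another functional in place: going from B3LYP-D3(BJ)/def2-SVP to ωB97X-D/def2-SVP//B3LYP-D3(BJ)/def2-SVP, in electronic energy in the gas phase, raises the barrier, counted from the separated molecules, by 3.4 kcal/mol. Finally, change both parts of the name: going from B3LYP-D3(BJ)/def2-SVP to M06-2X/def2-TZVP//B3LYP-D3(BJ)/def2-SVP, in electronic energy in the gas phase, raises the barrier, counted from the separated molecules, by 6.1 kcal/mol.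

And the barriers themselves? You begin with a barrier that comes to 14.9 kcal/mol in electronic energy above the separated molecules at B3LYP-D3(BJ)/def2-SVP in the gas phase. Take the levels in the same order as before. The calculation next gives a barrier that comes to 18.3 kcal/mol in electronic energy above the separated molecules at B3LYP-D3(BJ)/def2-TZVP//B3LYP-D3(BJ)/def2-SVP in the gas phase. Then you have a barrier that comes to 19.7 kcal/mol in electronic energy above the separated molecules at B3LYP/6-31G(d)//B3LYP-D3(BJ)/def2-SVP in the gas phase. After that stands a barrier that comes to 18.3 kcal/mol in electronic energy above the separated molecules at ωB97X-D/def2-SVP//B3LYP-D3(BJ)/def2-SVP in the gas phase. The last entry is a barrier that comes to 21.0 kcal/mol in electronic energy above the separated molecules at M06-2X/def2-TZVP//B3LYP-D3(BJ)/def2-SVP in the gas phase.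

Now the two ends of the step, reactants against product. Here you begin with a reaction energy of -54.9 kcal/mol in electronic energy between the separate, relaxed molecules of the two sides at B3LYP-D3(BJ)/def2-SVP in the gas phase. In the same order, the computed values continue with a reaction energy of -48.8 kcal/mol in electronic energy between the separate, relaxed molecules of the two sides at B3LYP-D3(BJ)/def2-TZVP//B3LYP-D3(BJ)/def2-SVP in the gas phase. Next you read a reaction energy of -52.9 kcal/mol in electronic energy between the separate, relaxed molecules of the two sides at B3LYP/6-31G(d)//B3LYP-D3(BJ)/def2-SVP in the gas phase. Then comes a reaction energy of -60.2 kcal/mol in electronic energy between the separate, relaxed molecules of the two sides at ωB97X-D/def2-SVP//B3LYP-D3(BJ)/def2-SVP in the gas phase. The series closes with a reaction energy of -50.8 kcal/mol in electronic energy between the separate, relaxed molecules of the two sides at M06-2X/def2-TZVP//B3LYP-D3(BJ)/def2-SVP in the gas phase.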